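I take the step exactly as drawn: `C[C:9]#[N+:3][O-:7].FC(F)(F)/[N:4]=[CH:8]/c1ccccc1>>C[C:9]1=[N:3][O:7][C@H:8](c2ccccc2)[N:4]1C(F)(F)F`. Partner A is `C[C:9]#[N+:3][O-:7]`, which bears N3, O7 and C9, and partner B is `FC(F)(F)/[N:4]=[CH:8]/c1ccccc1`, which bears N4 and C8. I begin with the frontier orbitals of these two molecules. Partner A has the HOMO of partner A at -6.8 eV at B3LYP-D3(BJ)/def2-SVP and the LUMO of partner A at 0.8 eV at B3LYP-D3(BJ)/def2-SVP. Partner B has the HOMO of partner B at -7.4 eV at B3LYP-D3(BJ)/def2-SVP and the LUMO of partner B at -2.2 eV at B3LYP-D3(BJ)/def2-SVP. I pair them crosswise, filled orbital of one against empty orbital of the other. The gap from the HOMO of partner A to the LUMO of partner B at B3LYP-D3(BJ)/def2-SVP, 4.6 eV, is smaller than the gap from the HOMO of partner B to the LUMO of partner A at B3LYP-D3(BJ)/def2-SVP, 8.2 eV.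

Now I read the atoms.

The step drawn here, read from left to right, is a 1,3-dipolar cycloaddition of a nitrile oxide to an imine.

In partner A, C9 carries a methyl group and a triple bond to N3, and N3 carries O7. In partner B, N4 carries the trifluoromethyl group and a double bond to C8. C8 carries a phenyl ring and one hydrogen. Two bonds form: C9-N4 and O7-C8. N4-C8 drops to a single bond. C9-N3 ends as a double bond in the drawn product. The product ring holds five atoms: C9, N3, O7, C8 and N4. That settles the bookkeeping. The open questions come next. How long are the new bonds at the transition state? Where on the path does that point lie? How high is the climb to it?

I go to the saddle point. The optimised structure has 2.04 Å for C9-N4 and 2.21 Å for O7-C8 at the transition state, and it carries a single imaginary frequency of 399i cm-1. In the product ring I find a C9-N4 distance of 1.41 Å at the product end of the path and an O7-C8 distance of 1.43 Å. Distances alone leave me short of a measure of progress, so I turn to bond orders.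

The charges are IAO charges and the bond orders are of Wiberg's kind, in the IAO basis, at B3LYP-D3(BJ)/def2-SVP.

The new bonds show C9-N4 with a bond order of 0.34 at the transition state and O7-C8 with a bond order of 0.26. The old framework stands at C9-N3 with a bond order of 2.10, N4-C8 with a bond order of 1.50 and N3-O7 with a bond order of 1.34. How far has each new bond come? C9-N4 has covered 32% of the way to its product bond order, and O7-C8 has covered 27% of the way to its product bond order. Does one of them run ahead of the other? C9-N4 and O7-C8 are about equally far along at the transition state, with a synchronicity of 0.92 at the transition state. Which bond carries the motion across the saddle? C9-N4 makes up 73% of the stretching of the two forming bonds in the imaginary mode, and O7-C8 makes up 27% of the stretching of the two forming bonds in the imaginary mode. Now the position on the path. The two forming bonds have made 30% of their change in bond order on average at the transition state. The transition state is early.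

Which partner gives electrons? Partner A has given up 0.03 e of charge at the transition state, and partner B has taken up 0.03 e of charge at the transition state. I check this on partner A atom by atom. For C9 I set 0.01 e on C9 at the reactant end of the path beside 0.11 e on C9 at the transition state. For O7 I set -0.40 e on O7 at the reactant end of the path beside -0.34 e on O7 at the transition state.

Now the energy. The level is ωB97X-D/def2-TZVP//B3LYP-D3(BJ)/def2-SVP in the gas phase and the energies are given in electronic energy, unless something else is named; a barrier is counted from the separated molecules. The calculation gives a barrier in electronic energy above the separated molecules at ωB97X-D/def2-TZVP//B3LYP-D3(BJ)/def2-SVP in the gas phase that comes to 13.7 kcal/mol. What does it cost to bend each partner into shape? The electronic distortion energy of partner B at B3LYP-D3(BJ)/def2-SVP in the gas phase, 4.5 kcal/mol, is smaller than that of partner A, 23.0 kcal/mol. I also want the full balance at the cheaper level. The 23.0 kcal/mol of electronic energy to distort partner A, the 4.5 kcal/mol of electronic energy to distort partner B and the electronic interaction energy of -20.9 kcal/mol between them add up to the barrier of 6.6 kcal/mol in electronic energy above the separated molecules at B3LYP-D3(BJ)/def2-SVP in the gas phase. One question remains: where does the step end? It ends with a -35.2 kcal/mol reaction energy in electronic energy between the separate, relaxed molecules of the two sides at ωB97X-D/def2-TZVP//B3LYP-D3(BJ)/def2-SVP in the gas phase.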